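We start at the reactant end of the path and write the reaction on the board as drawn: `C/[CH:4]=[O+:7]/[O-:1].O=[N+]([O-])/[CH:3]=[CH:9]/C1CC1>>C[C@H:4]1[O:7][O:1][C@H:3]([N+](=O)[O-])[C@H:9]1C1CC1`. As drawn, from left to right, this step is a 1,3-dipolar cycloaddition of a carbonyl oxide to an alkene. Let us read the left side atom by atom. In the carbonyl oxide `C/[CH:4]=[O+:7]/[O-:1]`, C4 carries a methyl group and one hydrogen and is double-bonded to O7; O7 holds the formal positive charge, and O1, bonded to O7, holds the formal negative charge. The alkene `O=[N+]([O-])/[CH:3]=[CH:9]/C1CC1` has C3 and C9 joined by a double bond; C3 carries the nitro group and one hydrogen, and C9 carries the cyclopropyl ring and one hydrogen.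

Now the right side. The product `C[C@H:4]1[O:7][O:1][C@H:3]([N+](=O)[O-])[C@H:9]1C1CC1` holds a five-membered ring of three carbons and two oxygens. Reading around that ring, we go from C4 to O7, on to O1, then to C3, then to C9, and back to C4. Two bonds form: C4-C9 joins the carbon of the carbonyl oxide to the alkene carbon bearing the cyclopropyl ring, and O1-C3 joins the terminal oxygen to the alkene carbon bearing the nitro group. In the drawing, C4-O7 drops to a single bond, C9-C3 drops to a single bond, and O7 and O1 carry no formal charge on the right side. The methyl group stays on C4, the nitro group on C3 and the cyclopropyl ring on C9. The path we follow runs through the exo transition state.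

What stays open on the board is the distances along the climb, the place of the transition state and its height. One convention for the whiteboard: energies are given in electronic energy at B3LYP-D3(BJ)/def2-SVP in the gas phase, unless something else is named, and a barrier is counted from the complex of the two partners. Likewise, by bond order is meant the Wiberg bond order in the IAO basis, by charge the IAO charge.

Take C4 and C9, and O1 and C3: how far apart do they stand on the climb? 25% into the stretch of the path in which the bonds change, the electronic energy at B3LYP-D3(BJ)/def2-SVP in the gas phase stands at 2.7 kcal/mol above the complex of the two partners; C4-C9 is 2.40 Å long (bond order 0.20), O1-C3 is 2.28 Å long (0.19).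

Where does the transition state lie? The transition state comes at 32% of the stretch of the path in which the bonds change. How far have the bond changes come at that point? Judged by how far the bond changes have come at the transition state, 22% on average (under 40% early, over 60% late), the transition state is early; the per cent of the stretch says where it lies on the way, which is another measure.

How high is this saddle point? The calculation gives a barrier in electronic energy above the complex of the two partners at B3LYP-D3(BJ)/def2-SVP in the gas phase that comes to 2.9 kcal/mol. Beside it stands a barrier in electronic energy above the complex of the two partners at ωB97M-V/def2-TZVP//B3LYP-D3(BJ)/def2-SVP in the gas phase that comes to 4.8 kcal/mol.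

Along the path the bonds change in one stage. We look again at C4-C9 and O1-C3. 97% into the stretch of the path in which the bonds change, the electronic energy at B3LYP-D3(BJ)/def2-SVP in the gas phase stands at 40.9 kcal/mol below the complex of the two partners; C4-C9 is 1.61 Å long (bond order 0.93), O1-C3 is 1.49 Å long (0.94).

The point at 97% of that stretch is not the path's end: its energy stands 10.0 kcal/mol above the minimum at the product end of the path. The calculation assigns the step a -50.9 kcal/mol reaction energy in electronic energy between the minima at the two ends of the path at B3LYP-D3(BJ)/def2-SVP in the gas phase.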